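`C/[N+:2]([O-:9])=[CH:1]/c1ccc(F)cc1.FC(F)(F)[C:8]#[CH:7]`

Two bonds have to be made: C1-C7 forms and O9-C8 forms. No bond is broken outright. C1-N2 drops to a single bond, and C7-C8 drops to a double bond.

Which molecules bring these atoms? The first is `C/[N+:2]([O-:9])=[CH:1]/c1ccc(F)cc1`, in which C1, N2 and O9 stand in a row, with a formal positive charge on N2 and a formal negative charge on O9. The second is `FC(F)(F)[C:8]#[CH:7]`, an alkyne whose C8 bears the trifluoromethyl group and whose C7 bears a hydrogen atom.

What comes out? The product is `C[N:2]1[O:9][C:8](C(F)(F)F)=[CH:7][C@H:1]1c1ccc(F)cc1`, a ring of five atoms as drawn, with O9 bonded to the carbon atom that carries the trifluoromethyl group and C1 still holding the fluorophenyl group.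

What does the saddle point look like? There the reacting atoms form a ring of five atoms. Its geometry, and those of the minima on both sides, were optimised at B3LYP-D3(BJ)/def2-SVP; every other level named below is a single point on these structures.

How high is the barrier, and how does the number differ from level to level? A convention is needed before any energy: barriers are counted from the separated molecules; unless something else is named they are given in electronic energy, in the gas phase, at B3LYP-D3(BJ)/def2-SVP. At the geometry's own level the calculation finds a barrier in electronic energy above the separated molecules at B3LYP-D3(BJ)/def2-SVP in the gas phase that comes to 6.9 kcal/mol. The step comes with a reaction energy in electronic energy between the separate, relaxed molecules of the two sides at B3LYP-D3(BJ)/def2-SVP in the gas phase that comes to -47.5 kcal/mol.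

What does the same functional name with the other basis set give? The single points yield a barrier in electronic energy above the separated molecules at B3LYP-D3(BJ)/def2-TZVP//B3LYP-D3(BJ)/def2-SVP in the gas phase that comes to 12.3 kcal/mol. As for the shift, set against B3LYP-D3(BJ)/def2-SVP, B3LYP-D3(BJ)/def2-TZVP//B3LYP-D3(BJ)/def2-SVP raises the barrier, counted from the separated molecules, by 5.4 kcal/mol, both in electronic energy in the gas phase. Beside it stands a reaction energy in electronic energy between the separate, relaxed molecules of the two sides at B3LYP-D3(BJ)/def2-TZVP//B3LYP-D3(BJ)/def2-SVP in the gas phase that comes to -40.3 kcal/mol.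

What does the next level say? Here the computed result is a barrier in electronic energy above the separated molecules at PBE0-D3(BJ)/def2-TZVP//B3LYP-D3(BJ)/def2-SVP in the gas phase that comes to 10.0 kcal/mol. Set against B3LYP-D3(BJ)/def2-SVP, PBE0-D3(BJ)/def2-TZVP//B3LYP-D3(BJ)/def2-SVP raises the barrier, counted from the separated molecules, by 3.1 kcal/mol, both in electronic energy in the gas phase. For the whole step this level has a reaction energy in electronic energy between the separate, relaxed molecules of the two sides at PBE0-D3(BJ)/def2-TZVP//B3LYP-D3(BJ)/def2-SVP in the gas phase that comes to -49.7 kcal/mol.

And the remaining level? The same structures carry a barrier in electronic energy above the separated molecules at ωB97M-V/def2-TZVP//B3LYP-D3(BJ)/def2-SVP in the gas phase that comes to 10.8 kcal/mol. The product side is reached with a reaction energy in electronic energy between the separate, relaxed molecules of the two sides at ωB97M-V/def2-TZVP//B3LYP-D3(BJ)/def2-SVP in the gas phase that comes to -50.2 kcal/mol. Set against B3LYP-D3(BJ)/def2-SVP, ωB97M-V/def2-TZVP//B3LYP-D3(BJ)/def2-SVP raises the barrier, counted from the separated molecules, by 4.0 kcal/mol, both in electronic energy in the gas phase.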